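How high is the barrier of this step, and how far does that number differ from level to level?

Start with the bonds in `COC(=O)[C:5](CO)=[CH2:8].C[C:6](=[O:2])[O:10][OH:3]>>COC(=O)[C@:5]1(CO)[CH2:8][O:3]1.C[C:6]([OH:2])=[O:10]`: C8-O3, C5-O3 and H3-O2 have to form, and O3-H3 and O3-O10 have to break. As drawn, from left to right, this step is an epoxidation of an alkene by a peracid (the Prilezhaev reaction). Read the two sides of the drawing atom by atom. O3 parts from O10 and ends up bonded to both C5 and C8, and in `COC(=O)[C@:5]1(CO)[CH2:8][O:3]1` these three atoms make a three-membered ring, with the ester group and the hydroxymethyl group on C5. C8-C5 drops to a single bond. H3 moves over to O2, and the second product is `C[C:6](=[O:10])[OH:2]`. On that side C6-O2 drops to a single bond and O10-C6 rises to a double bond.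

The saddle point and the minima on both sides were optimised at B3LYP-D3(BJ)/def2-SVP, and at the saddle point there the ester carbonyl group is s-trans to the reacting C8-C5 double bond. Every other level in this answer is a single point on those same structures. What does each of these levels give for the barrier, and how far does each value lie from that of the geometry's own level?

One convention before any energy: what follows is electronic energy at B3LYP-D3(BJ)/def2-SVP in the gas phase, with each barrier counted from the separated molecules, wherever nothing else is named. The geometry's own level gives a 9.3 kcal/mol barrier at B3LYP-D3(BJ)/def2-SVP in the gas phase, in electronic energy, above the separated molecules. A single point with another basis set on that functional comes to an 8.9 kcal/mol barrier at B3LYP-D3(BJ)/6-31G(d)//B3LYP-D3(BJ)/def2-SVP in the gas phase, in electronic energy, above the separated molecules. Changing the functional while keeping this basis set brings a 23.4 kcal/mol barrier at M06-2X/6-31G(d)//B3LYP-D3(BJ)/def2-SVP in the gas phase, in electronic energy, above the separated molecules. A second basis set on this new functional brings a 24.7 kcal/mol barrier at M06-2X/6-311+G(d,p)//B3LYP-D3(BJ)/def2-SVP in the gas phase, in electronic energy, above the separated molecules. A third one brings a 27.1 kcal/mol barrier at M06-2X/def2-TZVP//B3LYP-D3(BJ)/def2-SVP in the gas phase, in electronic energy, above the separated molecules. The remaining functional, with the basis set of that third level, brings a 23.1 kcal/mol barrier at ωB97X-D/def2-TZVP//B3LYP-D3(BJ)/def2-SVP in the gas phase, in electronic energy, above the separated molecules.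

Now the reaction energies, taken in the same order of levels. The geometry's own level gives a -46.4 kcal/mol reaction energy at B3LYP-D3(BJ)/def2-SVP in the gas phase, in electronic energy, between the separate, relaxed molecules of the two sides. The next single point has a -44.4 kcal/mol reaction energy at B3LYP-D3(BJ)/6-31G(d)//B3LYP-D3(BJ)/def2-SVP in the gas phase, in electronic energy, between the separate, relaxed molecules of the two sides. The change of functional brings a -52.6 kcal/mol reaction energy at M06-2X/6-31G(d)//B3LYP-D3(BJ)/def2-SVP in the gas phase, in electronic energy, between the separate, relaxed molecules of the two sides. Its second basis set brings a -53.5 kcal/mol reaction energy at M06-2X/6-311+G(d,p)//B3LYP-D3(BJ)/def2-SVP in the gas phase, in electronic energy, between the separate, relaxed molecules of the two sides. Its third brings a -51.8 kcal/mol reaction energy at M06-2X/def2-TZVP//B3LYP-D3(BJ)/def2-SVP in the gas phase, in electronic energy, between the separate, relaxed molecules of the two sides. The remaining functional brings a -49.3 kcal/mol reaction energy at ωB97X-D/def2-TZVP//B3LYP-D3(BJ)/def2-SVP in the gas phase, in electronic energy, between the separate, relaxed molecules of the two sides.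

Last come the barriers set against the geometry's own level, one single point at a time. For the single point on the geometry's functional, from B3LYP-D3(BJ)/def2-SVP to B3LYP-D3(BJ)/6-31G(d)//B3LYP-D3(BJ)/def2-SVP the barrier, counted from the separated molecules, moves by 0.4 kcal/mol: the two values count as about the same; both barriers are in electronic energy in the gas phase. For the next one, from B3LYP-D3(BJ)/def2-SVP to M06-2X/6-31G(d)//B3LYP-D3(BJ)/def2-SVP the barrier, counted from the separated molecules, rises by 14.1 kcal/mol; both barriers are in electronic energy in the gas phase. With the second basis set on that functional, from B3LYP-D3(BJ)/def2-SVP to M06-2X/6-311+G(d,p)//B3LYP-D3(BJ)/def2-SVP the barrier, counted from the separated molecules, rises by 15.4 kcal/mol; both barriers are in electronic energy in the gas phase. With the third, from B3LYP-D3(BJ)/def2-SVP to M06-2X/def2-TZVP//B3LYP-D3(BJ)/def2-SVP the barrier, counted from the separated molecules, rises by 17.8 kcal/mol; both barriers are in electronic energy in the gas phase. For the remaining functional, from B3LYP-D3(BJ)/def2-SVP to ωB97X-D/def2-TZVP//B3LYP-D3(BJ)/def2-SVP the barrier, counted from the separated molecules, rises by 13.8 kcal/mol; both barriers are in electronic energy in the gas phase.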